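Let us start at the board with the four-membered ring of `CO[C:2]1=[C:7](OC)[C@@H:8](C)[C:1]1=O`. C1 carries the carbonyl oxygen and is bonded to C2 and C8. C2 and C7 each carry a methoxy group, and the ring double bond joins them. C8 carries a methyl group and one hydrogen, and it is bonded to C7 and C1.

The step as drawn runs `CO[C:2]1=[C:7](OC)[C@@H:8](C)[C:1]1=O>>CO[C:2](/[C:7](OC)=[CH:8]\C)=[C:1]=O`. Reading across the arrow, C1-C8 breaks, C1-C2 rises to a double bond, C7-C8 rises to a double bond, and C2-C7 drops to a single bond. On the right-hand side the ring is gone, and C1 stands between C2 and the oxygen with a double bond to each.

As drawn, from left to right, this step is an electrocyclic ring opening of a cyclobutenone to a vinylketene.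

We optimise the saddle point and the minima on both sides at B3LYP-D3(BJ)/def2-SVP, and every other level is a single point on those same geometries. The level is B3LYP-D3(BJ)/def2-SVP in the gas phase and the energies are given in electronic energy, unless something else is named; a barrier is counted from the reactant at its lowest located minimum. So we have one set of structures and several levels in front of us. How far does the barrier of this step differ from one level to the next? Which way does each shift go, and by how much? And what does the right-hand side come to at each level?

We take the shifts before the barriers, and we begin with the level of the geometries itself: at B3LYP-D3(BJ)/def2-SVP, in electronic energy, the D3(BJ) dispersion term lowers the barrier, counted from the reactant at its lowest located minimum, by 1.4 kcal/mol. Next we change functional and basis set at once: set against B3LYP-D3(BJ)/def2-SVP, M06-2X/6-31G(d)//B3LYP-D3(BJ)/def2-SVP raises the barrier, counted from the reactant at its lowest located minimum, by 4.0 kcal/mol, both in electronic energy in the gas phase. Then we hold on to that functional and take another basis set: set against B3LYP-D3(BJ)/def2-SVP, M06-2X/def2-TZVP//B3LYP-D3(BJ)/def2-SVP raises the barrier, counted from the reactant at its lowest located minimum, by 3.2 kcal/mol, both in electronic energy in the gas phase.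

Now the barriers, in the same order of levels. For this step, the calculation finds a barrier of 30.2 kcal/mol in electronic energy above the reactant at its lowest located minimum at B3LYP-D3(BJ)/def2-SVP in the gas phase. Leaving the dispersion term out, the same structures carry a barrier of 31.6 kcal/mol in electronic energy above the reactant at its lowest located minimum at B3LYP/def2-SVP//B3LYP-D3(BJ)/def2-SVP in the gas phase. With the second functional and its first basis set, we arrive at a barrier of 34.2 kcal/mol in electronic energy above the reactant at its lowest located minimum at M06-2X/6-31G(d)//B3LYP-D3(BJ)/def2-SVP in the gas phase. With its other basis set, the step has a barrier of 33.4 kcal/mol in electronic energy above the reactant at its lowest located minimum at M06-2X/def2-TZVP//B3LYP-D3(BJ)/def2-SVP in the gas phase.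

Now the right-hand side, `C/C=C(/OC)C(=C=O)OC`, set against the ring `COC1=C(OC)[C@@H](C)C1=O`. For the level of the geometries, we write down a reaction energy in electronic energy between the separate, relaxed molecules of the two sides at B3LYP-D3(BJ)/def2-SVP in the gas phase that comes to 16.1 kcal/mol. Next on the board goes a reaction energy in electronic energy between the separate, relaxed molecules of the two sides at B3LYP/def2-SVP//B3LYP-D3(BJ)/def2-SVP in the gas phase that comes to 17.0 kcal/mol. Then comes a reaction energy in electronic energy between the separate, relaxed molecules of the two sides at M06-2X/6-31G(d)//B3LYP-D3(BJ)/def2-SVP in the gas phase that comes to 17.4 kcal/mol. And to close the row, we have a reaction energy in electronic energy between the separate, relaxed molecules of the two sides at M06-2X/def2-TZVP//B3LYP-D3(BJ)/def2-SVP in the gas phase that comes to 15.6 kcal/mol.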